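On the alkyne of the reaction `[CH:5]#[N+:4][CH2-:7].CC(C)(C)[C:6]#[C:3]C>>CC(C)(C)[C:6]1=[C:3](C)[CH:5]=[N:4][CH2:7]1`, C6 carries a tert-butyl group and C3 a methyl group; neither alkyne carbon bears a hydrogen. The other partner, `[CH:5]#[N+:4][CH2-:7]`, is a chain of three heavy atoms. Its C5 holds one hydrogen and is drawn with a triple bond to N4, N4 carries a formal positive charge, and C7, a methylene end, carries a formal negative charge. As drawn, from left to right, this step is a 1,3-dipolar cycloaddition of a nitrile ylide to an alkyne.

Two bonds form, C5-C3 and C7-C6. As drawn, C5 joins the carbon bearing the methyl group and C7 joins the carbon bearing the tert-butyl group. C3-C6, a triple bond in the alkyne, is drawn as a double bond in the product `C[C:3]1=[C:6](C(C)(C)C)[CH2:7][N:4]=[CH:5]1`, and so is C5-N4, drawn as a triple bond in the nitrile ylide. That product holds a ring of five atoms. Neither partner has a ring as drawn. In the product, the methyl group and the tert-butyl group are attached to neighbouring ring atoms, C3 and C6; C5 lies between C3 and N4, and C7 lies between C6 and N4. N4 keeps both of its neighbours and takes no new bond. No hydrogen changes place in the drawing: C5 keeps its hydrogen and C7 keeps both of its own.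

For the path, energies are given in electronic energy at B3LYP-D3(BJ)/def2-SVP in the gas phase, unless something else is named, and a barrier is counted from the complex of the two partners. The bond orders are of Wiberg's kind, in the IAO basis and the charges are IAO charges. The path has a single stage. The atoms to watch are C5 and C3 on one side, C7 and C6 on the other. 25% into the stretch of the path in which the bonds change, the electronic energy at B3LYP-D3(BJ)/def2-SVP in the gas phase stands at 14.9 kcal/mol above the complex of the two partners; C5-C3 is 2.43 Å long (bond order 0.20), C7-C6 is 2.56 Å long (0.19). Where does the transition state lie? The transition state lies at 26% of the stretch of the path in which the bonds change. How high is the barrier? The calculation finds a barrier in electronic energy above the complex of the two partners at B3LYP-D3(BJ)/def2-SVP in the gas phase that comes to 14.9 kcal/mol. Beside it stands a barrier in electronic energy above the complex of the two partners at ωB97M-V/def2-TZVP//B3LYP-D3(BJ)/def2-SVP in the gas phase that comes to 16.2 kcal/mol. How far have the bond changes come at the transition state? Judged by how far the bond changes have come at the transition state, 20% on average (under 40% early, over 60% late), the transition state is early; the per cent of the stretch says where it lies on the way, which is another measure.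

How long are C5-C3 and C7-C6 further along the stretch? 51% into the stretch of the path in which the bonds change, the electronic energy at B3LYP-D3(BJ)/def2-SVP in the gas phase stands at 3.2 kcal/mol above the complex of the two partners; C5-C3 is 2.10 Å long (bond order 0.57), C7-C6 is 2.27 Å long (0.55). C5-C3 and C7-C6 stay in view. 100% into that stretch the energy stands at -67.9 kcal/mol; C5-C3 is 1.53 Å long (bond order 1.05), C7-C6 is 1.67 Å long (0.96). At 100% of that stretch the path is not yet at its end: the energy there lies 15.4 kcal/mol above the minimum at the product end of the path. The step carries a reaction energy of -83.3 kcal/mol in electronic energy between the minima at the two ends of the path at B3LYP-D3(BJ)/def2-SVP in the gas phase.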